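`CS[C@H]1C[C@H:7]2[CH:3]=[N:5][C@:8]1(C)[N:6]=[N:2]2`

A: Start at C8. It carries a methyl group and no hydrogen, and it is bonded to N5 and to N6. The ring carbon next to it bears a methylthio group.

B: And the other bridgehead?

A: C7 carries one hydrogen. It is bonded to C3, to N2 and to a ring methylene group, and that methylene group is the neighbour of the carbon with the methylthio group. C3 carries one hydrogen and N5 carries none.

B: So what joins the two bridgeheads?

A: Three bridges of two atoms each: C3 and N5 with their double bond, N2 and N6 with theirs, and the methylene carbon with the sulfur-bearing carbon. As drawn, the reaction is `CS[C@H]1C[C@H:7]2[CH:3]=[N:5][C@:8]1(C)[N:6]=[N:2]2>>CS[C@H]1C[CH:7]=[CH:3][N:5]=[C:8]1C.[N:2]#[N:6]`.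

A: As drawn, from left to right, this step is a retro-Diels-Alder loss of dinitrogen from the bicyclic adduct of an azine and an alkene.

B: Which bonds have to change to get from left to right?

A: C8-N6 breaks and N2-C7 breaks, so the two bridge nitrogens leave as a separate molecule. C3-N5 drops to a single bond. C7-C3 rises to a double bond, and C8-N5 rises to a double bond. N6-N2, drawn double in the bridge, stands as a triple bond on the right. The ring that remains holds C7, C3, N5, C8 and the two saturated ring carbons, and the methylthio group stays where it is.

B: What would one expect from the structures alone? Take the two breaking bonds. Are they equal?

A: The forecaster reasoned that they would differ. It argued that the methyl group and the growing double bond to N5 would stabilise positive or radical character at C8. It reasoned that C8-N6 should stretch first and that N2-C7 should lag.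

B: In separate events?

A: The forecaster pictured a single concerted stage with no intermediate.

B: And where should the top of the path lie?

A: The forecaster reasoned that products so low in energy would allow moderate stretching at the transition state. It reasoned that the need to break two bonds would keep that point from being very early. It concluded that the transition state would be central.

B: And a figure for the height?

A: The forecaster reasoned that the bonds to the bridge would be weakened by the adjacent unsaturation. It guessed one value for the barrier on the strength of that.

B: Now the calculation. What does it rest on?

A: The level is B3LYP-D3(BJ)/def2-SVP in the gas phase and the energies are given in electronic energy, unless something else is named; a barrier is counted from the minimum at the reactant end of the path. Bond orders are Wiberg bond orders in the IAO basis.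

B: Where on the path is the saddle point?

A: The transition state comes at 25% of the stretch of the path in which the bonds change. To see the molecule there, look at C8-N6 and N2-C7: at 25% of the stretch of the path in which the bonds change the electronic energy at B3LYP-D3(BJ)/def2-SVP in the gas phase is 6.0 kcal/mol above the minimum at the reactant end of the path, with C8-N6 at 1.81 Å (bond order 0.57), N2-C7 at 1.81 Å (0.59). At the transition state, C8-N6 and N2-C7 are about equally far along.

B: How high is that climb?

A: The calculation gives a barrier in electronic energy above the minimum at the reactant end of the path at B3LYP-D3(BJ)/def2-SVP in the gas phase that comes to 6.0 kcal/mol. Beside it stands a barrier in electronic energy above the minimum at the reactant end of the path at ωB97M-V/def2-TZVP//B3LYP-D3(BJ)/def2-SVP in the gas phase that comes to 9.4 kcal/mol. The blind forecast of 22.0 kcal/mol for the barrier in electronic energy above the minimum at the reactant end of the path at B3LYP-D3(BJ)/def2-SVP in the gas phase was 16.0 kcal/mol too high.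

B: And the position of the saddle point?

A: Concerning its place on the path, the blind forecast that the transition state would be central does not hold: judged by how far the bond changes have come, the transition state is early.

B: Do the two breaking bonds go in sequence?

A: C8-N6 reaches half of its change at 34% of the stretch of the path in which the bonds change, and N2-C7 reaches half of its change at 34% of that stretch. On the matter of sequence, the blind forecast that C8-N6 would change before N2-C7 along the path does not hold: along the path C8-N6 and N2-C7 change together.

B: How many stages does the path have?

A: As for its shape, the forecast that the path would run in one stage holds: the path has a single stage.

B: What is left to look at further along?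

A: The same two bonds, C8-N6 and N2-C7, once more: at 97% of the stretch of the path in which the bonds change the electronic energy at B3LYP-D3(BJ)/def2-SVP in the gas phase is 24.2 kcal/mol below the minimum at the reactant end of the path, with C8-N6 at 2.43 Å (bond order 0.05), N2-C7 at 2.55 Å (0.05). The point at 97% of that stretch is not the path's end: its energy stands 12.6 kcal/mol above the minimum at the product end of the path. The step has a reaction energy in electronic energy between the minima at the two ends of the path at B3LYP-D3(BJ)/def2-SVP in the gas phase that comes to -36.8 kcal/mol.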